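In `COC(=O)[C:6]1=[C:2](C2CC2)[CH2:4][C:9](=[O:7])[CH2:3]1>>COC(=O)[C:6]([C:2](C1CC1)=[CH2:4])=[CH2:3].[C-:9]#[O+:7]`, the ring double bond between C6 and C2 carries two groups: a methyl ester group on C6 and a cyclopropyl group on C2. As drawn, from left to right, this step is a cheletropic loss of carbon monoxide from a cyclic ketone to a diene.

The reactant is a five-membered carbocycle; going round the ring, the atoms are C6, C2, C4, C9 and C3, and C3 is joined back to C6. C9 is the ketone carbon, double-bonded to O7 and bearing no substituent beyond its two ring neighbours. C3 and C4 are methylene groups, one on each side of C9. Each of them links the ketone carbon to one alkene carbon: C3 is attached to the ester-bearing C6, and C4 to the cyclopropyl-bearing C2. The two sides of the ring therefore differ as drawn.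

Two bonds break, C4-C9 and C3-C9, both at the ketone carbon, and C9 and O7 leave the ring as one molecule. C9-O7, a double bond in the ketone, is drawn as a triple bond in the carbon monoxide, with a formal negative charge on C9 and a formal positive charge on O7. In the open four-carbon chain, C4-C2 rises to a double bond, C6-C3 rises to a double bond, and C2-C6 drops to a single bond. C3 and C4 are now the methylene ends of the diene, and C6 and C2 are its inner carbons, still bearing the ester and cyclopropyl groups. The bonds within both groups are drawn alike on the two sides of the arrow.

Counted from the reactant at its lowest located minimum: electronic energies, gas phase, geometries from B3LYP-D3(BJ)/def2-SVP throughout. This step's barrier is 57.5 kcal/mol at M06-2X/def2-TZVP and 59.8 kcal/mol at ωB97M-V/def2-TZVP: it moves by +2.3 kcal/mol. Over 378 steps of the class, computed alike, that change has a median of +2.4 kcal/mol; its middle eight tenths run from +2.0 kcal/mol to +2.7 kcal/mol: this step lies inside that span. In eight of ten or more of these steps the class's median, added to the barrier at M06-2X/def2-TZVP, gave the barrier at ωB97M-V/def2-TZVP to within 0.4 kcal/mol: on a next step of the class computed alike allow for that much. This step's own sum, 59.9 kcal/mol, misses its barrier at ωB97M-V/def2-TZVP by 0.1 kcal/mol: within the allowance.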